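In the ester `C[C@H:8](c1ccccc1)[CH2:4][O:9][CH:2]=[O:6]`, C8 carries a methyl group, a phenyl ring and H8. Its neighbour C4 is a methylene end bonded to O9, and O9 is joined to C2 of the formate group, whose carbonyl oxygen is O6. The step as drawn is `C[C@H:8](c1ccccc1)[CH2:4][O:9][CH:2]=[O:6]>>C[C:8](c1ccccc1)=[CH2:4].[O:9]=[CH:2][OH:6]`.

As drawn, from left to right, this step is an ester pyrolysis (syn elimination of an acid from a carboxylic or carbonic ester).

H8-O6 forms, and H8-C8 and C4-O9 break. O9-C2 rises to a double bond, C2-O6 drops to a single bond, and C8-C4 gains double-bond character. The reacting atoms form a ring of six atoms at the transition state. What leaves is the alkene `C=C(C)c1ccccc1` and the acid `O=CO`.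

What would a chemist guess from the drawing alone? The forecaster reasoned that the phenyl ring and the methyl group on C8 would stabilise positive charge building there, a mistaken premise, since in an ester pyrolysis that charge builds on the carbon that loses the oxygen, here C4. It reasoned that the benzylic tertiary hydrogen H8 would be easier to remove. On that reasoning, both effects should bring the barrier below that of an unactivated ester. The forecaster thought the conjugated alkene would help on the product side, and it expected a positive reaction energy.

So how high is the climb? Unless something else is named, an energy here is an electronic energy at ωB97M-V/def2-TZVP on geometries from B3LYP-D3(BJ)/def2-SVP in the gas phase, and a barrier is counted from the reactant at its lowest located minimum. The calculation gives a barrier of 51.9 kcal/mol in electronic energy above the reactant at its lowest located minimum at ωB97M-V/def2-TZVP//B3LYP-D3(BJ)/def2-SVP in the gas phase. The blind forecast of 40.0 kcal/mol for the barrier in electronic energy above the reactant at its lowest located minimum at ωB97M-V/def2-TZVP//B3LYP-D3(BJ)/def2-SVP in the gas phase came out 11.9 kcal/mol too low.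

The minimum at the reactant end of the path is a starting point of its own. From there the path has a barrier of 52.0 kcal/mol in electronic energy above the minimum at the reactant end of the path at ωB97M-V/def2-TZVP//B3LYP-D3(BJ)/def2-SVP in the gas phase.

Next comes the method. Keeping the structures of the saddle point and of the minima on both sides as B3LYP-D3(BJ)/def2-SVP gave them, the barrier in electronic energy above the reactant at its lowest located minimum in the gas phase is 47.1 kcal/mol at B3LYP-D3(BJ)/def2-SVP, 53.5 kcal/mol at M06-2X/def2-TZVP, 48.7 kcal/mol at PBE0-D3(BJ)/def2-SVP, 51.7 kcal/mol at ωB97X-D/6-311+G(d,p) and 51.9 kcal/mol at ωB97M-V/def2-TZVP. Taking the methods in turn, set against B3LYP-D3(BJ)/def2-SVP, PBE0-D3(BJ)/def2-SVP//B3LYP-D3(BJ)/def2-SVP raises the barrier, counted from the reactant at its lowest located minimum, by 1.6 kcal/mol, both in electronic energy in the gas phase. For the next one, set against B3LYP-D3(BJ)/def2-SVP, ωB97X-D/6-311+G(d,p)//B3LYP-D3(BJ)/def2-SVP raises the barrier, counted from the reactant at its lowest located minimum, by 4.6 kcal/mol, both in electronic energy in the gas phase. And for the third, set against B3LYP-D3(BJ)/def2-SVP, M06-2X/def2-TZVP//B3LYP-D3(BJ)/def2-SVP raises the barrier, counted from the reactant at its lowest located minimum, by 6.4 kcal/mol, both in electronic energy in the gas phase.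

Solvent comes last. Going from the gas phase to a conductor-like polarizable continuum model of toluene at B3LYP-D3(BJ)/def2-SVP, in electronic energy, moves the barrier, counted from the reactant at its lowest located minimum, by 0.0 kcal/mol, which counts as about the same, and going from the gas phase to the SMD (solvation model based on density) continuum model of toluene at B3LYP-D3(BJ)/def2-SVP, in electronic energy, moves the barrier, counted from the reactant at its lowest located minimum, by 0.1 kcal/mol, which counts as about the same. Acetonitrile gets the same test. Going from the gas phase to a conductor-like polarizable continuum model of acetonitrile at B3LYP-D3(BJ)/def2-SVP, in electronic energy, moves the barrier, counted from the reactant at its lowest located minimum, by 0.1 kcal/mol, which counts as about the same, and going from the gas phase to the SMD (solvation model based on density) continuum model of acetonitrile at B3LYP-D3(BJ)/def2-SVP, in electronic energy, moves the barrier, counted from the reactant at its lowest located minimum, by 0.1 kcal/mol, which counts as about the same.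

That leaves the place where the step leads. The path shows a reaction energy of 8.6 kcal/mol in electronic energy between the minima at the two ends of the path at ωB97M-V/def2-TZVP//B3LYP-D3(BJ)/def2-SVP in the gas phase. Its two ends also give a reaction energy of 7.3 kcal/mol in electronic energy between the minima at the two ends of the path at B3LYP-D3(BJ)/def2-SVP in the gas phase. The separate molecules show a reaction energy of 14.8 kcal/mol in electronic energy between the separate, relaxed molecules of the two sides at ωB97M-V/def2-TZVP//B3LYP-D3(BJ)/def2-SVP in the gas phase. The blind forecast of 12.0 kcal/mol for the reaction energy in electronic energy between the separate, relaxed molecules of the two sides at ωB97M-V/def2-TZVP//B3LYP-D3(BJ)/def2-SVP in the gas phase came out 2.8 kcal/mol too low.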